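At the reacting atoms the drawing shows a hydroxyl group on a methyl carbon and an aldehyde group on a branched carbon: `[CH3:7][OH:1].C[C@H](C1OCCO1)[CH:9]=[O:6]>>[CH2:7]=[O:1].C[C@H](C1OCCO1)[CH2:9][OH:6]`. The step drawn here, read from left to right, is an uncatalysed transfer of two hydrogens from an alcohol to a carbonyl group. Notes to self, left side, starting with the alcohol. It is methanol, `[CH3:7][OH:1]`, the smallest case there is: C7 carries three hydrogens and O1, and O1 carries H1. H7 is simply the one of those three hydrogens that moves. Nothing else sits on either reacting atom of this molecule, and both molecules are neutral as drawn.

The carbonyl partner is `C[C@@H]([CH:9]=[O:6])C1OCCO1`. Its aldehyde carbon C9 carries one hydrogen, a double bond to O6, and a neighbouring stereocentre. That neighbour carries a methyl group, one hydrogen, and a five-membered dioxolane ring. The ring has two oxygens, and it is attached through the ring carbon that lies between them. So the oxygens of the ring stand two bonds away from the stereocentre, and neither is a reacting atom. None of the bonds at the stereocentre or in the ring changes in this step.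

Now the changes, all in the same step as drawn. Two bonds break and two form, and all four are bonds to hydrogen. H7 changes partner from carbon to carbon: H7-C7 breaks and H7-C9 forms. H1 changes partner from oxygen to oxygen: O1-H1 breaks and H1-O6 forms. C7-O1 rises to a double bond, and C9-O6 drops to a single bond.

New on the right are formaldehyde, `[CH2:7]=[O:1]`, whose C7 now bears two hydrogens and a double bond to O1, and the primary alcohol `C[C@@H]([CH2:9][OH:6])C1OCCO1`, whose C9 now bears two hydrogens and whose O6 bears the former H1.

In this class two molecules meet at the saddle point; level, geometries and harmonic frequencies: B3LYP-D3(BJ)/def2-SVP; ideal gases, 298.15 K, 1 atm each; barriers count from the separated molecules. From electronic to Gibbs free energy a barrier adds three changes: zero-point energy, thermal enthalpy, and entropy times minus the temperature. The barrier goes from 19.4 kcal/mol in electronic energy to 29.2 kcal/mol in free energy: by +9.8 kcal/mol. Two molecules become one unit at the saddle point, so free motion turns into vibration: the entropy term alone comes to +13.1 kcal/mol. 91 reactions counted for the class: a median correction of +9.7 kcal/mol, four in five between +8.9 kcal/mol and +10.4 kcal/mol; here it lies inside that range. A margin of 0.8 kcal/mol around the electronic barrier plus 9.7 kcal/mol took in at least four in five of these reactions: keep it for a further reaction. For this reaction the sum is 29.1 kcal/mol, the computed barrier 29.2 kcal/mol: a gap of 0.1 kcal/mol, inside the margin. B3LYP-D3(BJ)/def2-SVP puts this step's electronic barrier too low: on the same geometries ωB97M-V/def2-TZVP gives 28.8 kcal/mol.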